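`COC(=O)[c:10]1[n:2][cH:4][cH:1][n:8][n:5]1.C[C:7](C)=[CH2:3]`

Bonds to make: C10-C7 and C1-C3, in the step `COC(=O)[c:10]1[n:2][cH:4][cH:1][n:8][n:5]1.C[C:7](C)=[CH2:3]>>COC(=O)[C@:10]12[N:2]=[CH:4][C@H:1]([N:8]=[N:5]1)[CH2:3][C:7]2(C)C`. The step drawn here, read from left to right, is a Diels-Alder reaction of an azine with an alkene.

Reading the partners for myself. The azine `COC(=O)[c:10]1[n:2][cH:4][cH:1][n:8][n:5]1` is a six-membered ring holding three nitrogen atoms, and the alkene `[CH2:3]=[C:7](C)C` has a methylene end and a carbon end with two methyl groups. Going round the ring by labels: C10 carries the ester group and stands between N2 and N5, N5 is joined to N8, N8 to C1, C1 to C4, and C4 back to N2. C1 and C4 each carry one hydrogen. In the alkene, C3 is the methylene end and C7 is the carbon with the two methyl groups. C10 and C1 are opposite each other in the ring, so the drawn pairing bridges that ring across its two opposite corners, with C7 on C10 and C3 on C1.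

No bond is drawn as breaking. C7-C3 drops to a single bond. N5-N8 rises to a double bond, and N2-C4 rises to a double bond. C10-N5, C10-N2, N8-C1 and C4-C1 each drop to a single bond. The product `COC(=O)[C@@:10]12[N:2]=[CH:4][C@@H:1]([CH2:3][C:7]1(C)C)[N:8]=[N:5]2` is bicyclic: C10 and C1 are linked by three bridges of two atoms each, namely N2 and C4, N5 and N8, C7 and C3.

Conventions for what comes next, for my own use. Barriers are counted from the complex of the two partners; unless something else is named they are given in electronic energy, in the gas phase, at B3LYP-D3(BJ)/def2-SVP. By bond order is meant the Wiberg bond order in the IAO basis.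

Now C10-C7 and C1-C3 on the path: at 26% of the stretch of the path in which the bonds change the electronic energy at B3LYP-D3(BJ)/def2-SVP in the gas phase is 15.7 kcal/mol above the complex of the two partners, with C10-C7 at 2.59 Å (bond order 0.11), C1-C3 at 2.27 Å (0.20).

Where does the transition state lie on this path? The transition state is reached at 47% of the stretch of the path in which the bonds change.

And by bond order, how far have C10-C7 and C1-C3 got there? The two forming bonds have made 40% of their change in bond order at the transition state, on average: by that measure (under 40% early, over 60% late) it is central; where it lies on the way, in per cent of the stretch, is another measure.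

How high is that saddle point? The climb comes out in the calculation as a 20.4 kcal/mol barrier in electronic energy above the complex of the two partners at B3LYP-D3(BJ)/def2-SVP in the gas phase, beside a 23.5 kcal/mol barrier in electronic energy above the complex of the two partners at ωB97M-V/def2-TZVP//B3LYP-D3(BJ)/def2-SVP in the gas phase.

Now look at C10-C7 and C1-C3 once more: at 74% of the stretch of the path in which the bonds change the electronic energy at B3LYP-D3(BJ)/def2-SVP in the gas phase is 10.9 kcal/mol above the complex of the two partners, with C10-C7 at 2.14 Å (bond order 0.54), C1-C3 at 1.65 Å (0.85).

From the point at 74% of that stretch the energy has 17.6 kcal/mol yet to fall to the minimum at the product end of the path. The calculation gives a -6.7 kcal/mol reaction energy in electronic energy between the minima at the two ends of the path at B3LYP-D3(BJ)/def2-SVP in the gas phase. This step's reaction energy is better taken from ωB97M-V/def2-TZVP, which on the same geometries gives -13.2 kcal/mol.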